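`O=C(O)[C@H]1CNC[C@@H](CCN/[N:3]=C/[c:2]2sc[cH:1][c:5]2-[c:7]2[c:6]([CH3:4])ccc[cH:8]2)C1`

The bond C7-C5 is what moves, and you asked what it costs to carry the benzene ring around that bond and past the thiophene. Here is the whole molecule.

`O=C(O)[C@H]1CNC[C@@H](CCN/[N:3]=C/[c:2]2sc[cH:1][c:5]2-[c:7]2[c:6]([CH3:4])ccc[cH:8]2)C1`

C5 belongs to the thiophene and C7 to the benzene ring, and the single bond between them is the axis. No bond forms or breaks: this is the passage of two joined aromatic rings through one plane. From C2 an imine carbon leads to N3, then to a second nitrogen, and a carbon chain runs on to a piperidine ring carrying a carboxylic acid. That tail hangs well beyond the axis, and the groups to watch are the ones flanking it. Around C7-C5, C8 bears a hydrogen, C6 bears a methyl group, C1 bears a hydrogen and C2 bears an alkene or imine carbon. Going through the plane brings C6 past C1 and C8 past C2.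

The drawing leaves several things open. How far from the plane do the rings rest at each end, and how fully do they reach it? Which atoms meet at the top? Does the bond C7-C5 stretch, and does the angle at C7 open? What does the passage cost, and do the end forms differ in energy?

Take the shape first. The twist about C7-C5 moves from about 65° through 4° at the top of the barrier to about 60°. The torsion C6-C7-C5-C2 is 175° at the top of the barrier. H4···H1 at 1.95 Å is the closest contact on its side at the top of the barrier. At the top of the barrier H8···N3 is down to 1.97 Å. Now look at the axis and the angle beside it. In the starting form C7-C5 is 1.49 Å, at the top of the barrier 1.50 Å, in the final form 1.49 Å. The angle C6-C7-C5 reads 125° at the top of the barrier, against 122° in the starting form and 121° in the final form.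

Then come the energies. Gas phase and electronic energy hold throughout, and the start of the turn is the zero. Carrying the rings through the plane costs a barrier of 14.8 kcal/mol. In place of DFT stands OrbMol v2, a neural network potential whose teacher was ωB97M-V/def2-TZVPD; only one starting conformer was followed. The two minima lie 0.5 kcal/mol apart, too little to call one the lower. A second flat form, C6 beside C2, was left out.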